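What the forecaster could see: the structures, the bonds that change, the level and the medium. What it could not see: any number from the calculation. The step as drawn is `C[Si](C)(C)[C:2]([CH2:5][C@H:9](F)[CH:1]=[CH2:7])=[CH2:6]>>C[Si](C)(C)[C:2](=[CH2:5])[CH2:6][CH2:7]/[CH:1]=[CH:9]\F`. As drawn, from left to right, this step is a Cope rearrangement.

Reading the reactant by hand: C2 carries the trimethylsilyl group and is double-bonded to C6. C2 is also joined to C5, C5 to C9, and C9 to C1. C9 carries the fluorine, and C1 is double-bonded to C7. The chain C7, C1, C9, C5, C2, C6 has six atoms, so joining its two ends closes a ring. C7-C6 forms and C9-C5 breaks. In the drawn product, C1-C9 rises to a double bond and C5-C2 rises to a double bond, while C7-C1 drops to a single bond and C2-C6 drops to a single bond.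

Now the forecast. The forecaster pictured both pi bonds moving inward through that ring of six atoms in a boat shape. It assumed a plain boat barrier as its base. The forecaster thought the trimethylsilyl group on C2 should mildly stabilize a delocalized transition state with some radical character. The forecaster reasoned that the fluorine on C9 would weaken C9-C5 and lengthen it at the transition state. Both substituents were expected to bring the base barrier down. It guessed a distance for each bond, with C9-C5 the longer of the two. The forecaster judged the step to be close to thermoneutral, so it expected a central transition state.

On to the calculation. The ring at the saddle point is a boat: its six atoms lie roughly as in the boat form of cyclohexane, not as in its chair form. This saddle point has a single imaginary frequency of 522i cm-1, and along the path the bonds change in one stage.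

Take the new bond. The path runs to a C7-C6 distance of 1.54 Å at the product end of the path, and the optimised saddle point has a C7-C6 distance of 2.25 Å at the transition state. The forecast of 2.05 Å for C7-C6 is 0.20 Å shorter than the calculated value.

Next, the bond that breaks. The path starts from a C9-C5 distance of 1.54 Å at the reactant end of the path, and the saddle point has a C9-C5 distance of 2.19 Å at the transition state. The forecast of 2.17 Å for C9-C5 is 0.02 Å shorter than the calculated value and counts as a hit. Now the two distances side by side. C7-C6 at the transition state, 2.25 Å, is longer than C9-C5, 2.19 Å. The forecast that C9-C5 would be the longer of the two does not hold.

Then the bond orders, which say how far each change has gone. By bond order is meant the Wiberg bond order in the IAO basis, by charge the IAO charge, at B3LYP-D3(BJ)/def2-SVP. For the two bonds that form and break, the calculation has a bond order of 0.38 for C7-C6 at the transition state and a bond order of 0.40 for C9-C5. On the side of the new double bonds stand a bond order of 1.42 for C1-C9 and a bond order of 1.44 for C5-C2. On the side of the old double bonds stand a bond order of 1.49 for C7-C1 and a bond order of 1.47 for C2-C6. As progress, C7-C6 stands at 38% of its change in bond order, and C9-C5 stands at 59% of its change in bond order. On average the two forming and breaking bonds stand at 49% of their change in bond order, and the step has a synchronicity of 0.78 at the transition state. The blind forecast that the transition state would be central holds: the transition state is central.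

Last, the energies. Energies are given in electronic energy at ωB97M-V/def2-TZVP//B3LYP-D3(BJ)/def2-SVP in the gas phase and a barrier is counted from the reactant at its lowest located minimum, unless something else is named. Between the two ends of the path lies a reaction energy of 1.2 kcal/mol in electronic energy between the reactant and the product, each at its lowest located minimum at ωB97M-V/def2-TZVP//B3LYP-D3(BJ)/def2-SVP in the gas phase. For the medium, going from the gas phase to the SMD (solvation model based on density) continuum model of acetonitrile at B3LYP-D3(BJ)/def2-SVP, in electronic energy, moves the barrier, counted from the reactant at its lowest located minimum, by 0.1 kcal/mol: the two values count as about the same. As for the climb itself, one set of structures, the saddle point and the minima on both sides as optimised at B3LYP-D3(BJ)/def2-SVP, gives a barrier in electronic energy above the reactant at its lowest located minimum in the gas phase of 41.9 kcal/mol at B3LYP-D3(BJ)/def2-SVP, 47.5 kcal/mol at M06-2X/6-31G(d), 42.2 kcal/mol at PBE0-D3(BJ)/def2-TZVP, 47.4 kcal/mol at ωB97X-D/def2-TZVP and 48.2 kcal/mol at ωB97M-V/def2-TZVP. The blind forecast of 38.0 kcal/mol for the barrier in electronic energy above the reactant at its lowest located minimum at ωB97M-V/def2-TZVP//B3LYP-D3(BJ)/def2-SVP in the gas phase lies 10.2 kcal/mol under the calculated value.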